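`C[C:8]#[N+:1][CH2-:4].C[C:7](C)=[CH:5]C(F)(F)F>>C[C:8]1=[N:1][CH2:4][C:7](C)(C)[C@@H:5]1C(F)(F)F`

`C[C:8]#[N+:1][CH2-:4].CCOC(=O)[CH:5]=[C:7](C)C>>CCOC(=O)[C@@H:5]1[C:8](C)=[N:1][CH2:4][C:7]1(C)C`

One class holds both reactions shown: taken from left to right as drawn, either one is a 1,3-dipolar cycloaddition of a nitrile ylide to an alkene.

In the trifluoromethyl member and the ethoxycarbonyl member alike, the left-hand side holds the same nitrile ylide, a chain of C8, N1 and the methylene carbon C4, with a carbon-nitrogen triple bond, a formal positive charge on N1 and a formal negative charge on C4. Beside it stands an alkene with a double bond between C5 and C7, and C7 bears two methyl groups. The right-hand side of each reaction is one molecule, with a five-membered ring of C8, N1, C4, C7 and C5. Two bonds are new there, the same in both members: C8-C5 forms and C4-C7 forms. C5-C7 drops to a single bond. The carbon-nitrogen triple bond of the ylide stands as a ring double bond, and the two formal charges are gone. Every pair of atoms bonded on the left-hand side is still bonded on the right-hand side. The one group that is changed is the group on C5: the trifluoromethyl member has a trifluoromethyl group there, the ethoxycarbonyl member an ethoxycarbonyl group. On the left-hand side this group stands on a carbon of the alkene double bond, on the right-hand side on the ring carbon bonded to C7 and C8: in each case directly on an atom whose bonds change.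

Reactants and products keep their gas-phase structures, and the solvent model is applied to these in a single-point calculation; a reaction energy is, for both members, the difference between the separate, relaxed molecules of the two sides, left-hand side subtracted from right-hand side; which member has the lower, that is the more negative, reaction energy is said only for differences above 1.0 kcal/mol; neither the kind of energy nor the level changes: each number is an electronic reaction energy at B3LYP-D3(BJ)/def2-SVP. For the reaction energy in the gas phase the calculation returns -71.5 kcal/mol for the trifluoromethyl member and -66.6 kcal/mol for the ethoxycarbonyl member: the trifluoromethyl member is lower in reaction energy by 4.9 kcal/mol. The trifluoromethyl member has a reaction energy of -70.6 kcal/mol in a conductor-like polarizable continuum model of acetonitrile, the ethoxycarbonyl member one of -66.7 kcal/mol, so that the trifluoromethyl member lies 3.9 kcal/mol lower. On paper, the ethoxycarbonyl member's reaction forwards and the trifluoromethyl member's backwards add up to an exchange, whose energy is the ethoxycarbonyl member's reaction energy less the trifluoromethyl member's. Putting the conductor-like model of acetonitrile in place of the gas phase shifts the trifluoromethyl member's reaction energy by +0.9 kcal/mol and the ethoxycarbonyl member's by -0.1 kcal/mol; the difference reads +4.9 kcal/mol in the gas phase and +3.9 kcal/mol in the conductor-like model of acetonitrile and so changes by 1.0 kcal/mol. For this class the count runs over 328 pairs, which draw on 315 reactions: this change of medium shifts a reaction energy by 0.5 kcal/mol and the difference within a pair by 0.4 kcal/mol, median sizes; in eight pairs out of ten the difference changes by at most 0.7 kcal/mol; a lower member can be named in the gas phase in 225 pairs: in the conductor-like model of acetonitrile the same member is lower in 216, the other in none, and the call is too close in 9; this pair was itself counted for the class. If a pair is a new one of this class, the difference in the gas phase is kept as the estimate in the conductor-like model of acetonitrile, with 0.7 kcal/mol either way covering eight cases out of ten; the ranking is kept in 216 of 225 ranked pairs; single reaction energies are shifted more, but less than twice as much: 0.5 kcal/mol against 0.4 kcal/mol in the median; agreement between the two settings is counted; the accuracy of the continuum model is a separate matter. In this pair the difference changes by 1.0 kcal/mol, outside the rule's 0.7 kcal/mol; the ranking is the same both times: the trifluoromethyl member lies lower in the gas phase and in the conductor-like model of acetonitrile.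

How often such an estimate holds was counted on some computed cases of the class; for further cases it may hold less often.

With the geometries unchanged, a better level, ωB97M-V/def2-TZVP, gives gas-phase reaction energies of -77.4 kcal/mol for the trifluoromethyl member and -74.8 kcal/mol for the ethoxycarbonyl member.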